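The bonds to look at in `C[C:8]#[N+:1][S-:6].N#CC/[N:2]=[CH:7]/c1ccccc1>>C[C:8]1=[N:1][S:6][N:2](CC#N)[C@@H:7]1c1ccccc1` are C8-C7, S6-N2, C8-N1 and C7-N2.

As drawn, from left to right, this step is a 1,3-dipolar cycloaddition of a nitrile sulfide to an imine. This way round is one of two ways in which these two partners could add; calculation alone does not settle which way such partners take in an experiment.

What are the two molecules on the left? In the nitrile sulfide, C8 carries a methyl group and is drawn with a triple bond to N1. N1 has a formal plus charge and a single bond to S6, which has a formal minus charge. In the imine, C7 is drawn with a double bond to N2. C7 carries a phenyl group and one hydrogen, and N2 carries a cyanomethyl group.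

What stands on the right? There is one molecule, and it holds a five-membered ring. The ring members are one sulfur, two nitrogens and two carbons.

Which bonds are new? Two bonds form. C8-C7 joins the carbon of the nitrile sulfide to the imine carbon, and S6-N2 joins the sulfur to the imine nitrogen.

What is gone? No atom leaves its partner, and none of the drawn connections breaks. C8-N1 is drawn triple on the left and double on the right. C7-N2 drops to a single bond. The formal charges on N1 and S6 are absent on the right.

What sits at the reacting atoms in the product? The four neighbours of C7 are a hydrogen, the phenyl carbon, N2 and C8, all different, and the drawing gives C7 one configuration. N1 and S6 carry no substituent.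

The comparison is of electronic energies in the gas phase; one set of geometries, optimised at B3LYP-D3(BJ)/def2-SVP, serves both levels; each reaction energy is taken between the separate, relaxed molecules of the two sides.

This step's reaction energy is -22.7 kcal/mol at B3LYP-D3(BJ)/def2-SVP and -20.8 kcal/mol at B3LYP-D3(BJ)/def2-TZVP: the reaction energy shifts by +1.9 kcal/mol.

Within the class, over 69 counted steps, shifts run from +3.6 kcal/mol to +6.6 kcal/mol in eight cases of ten, with a median of +5.1 kcal/mol; this step is not among those counted; it lies under that span.

On a further step of the class, add 5.1 kcal/mol to its reaction energy at B3LYP-D3(BJ)/def2-SVP to estimate the one at B3LYP-D3(BJ)/def2-TZVP, with a margin of 1.5 kcal/mol (how far the span above reaches from its median); the margin tells how well the one level can stand in for the other in this class, not how accurate either is.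

Worked on this step, -22.7 kcal/mol plus 5.1 kcal/mol makes -17.6 kcal/mol, where B3LYP-D3(BJ)/def2-TZVP gives -20.8 kcal/mol, 3.2 kcal/mol away, outside the margin. On the same geometries the more reliable ωB97M-V/def2-TZVP gives this step a reaction energy of -31.5 kcal/mol.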